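The reacting atoms can be read straight off `CC(C)CC[S:4]C.CO[CH2:9][Br:5]>>CO[CH2:9][S@+:4](C)CCC(C)C.[Br-:5]`: sulfur S4 carries a methyl group and a branched alkyl chain, while carbon C9 carries the methoxy oxygen and bromine Br5. S4-C9 is the new bond, and C9-Br5 breaks. The drawn product has three carbon groups on S4 and a formal positive charge there, beside a free bromide ion. The step drawn here, read from left to right, is a bimolecular alkylation of a sulfide by an alkyl halide to a sulfonium salt.

From the structures alone, the forecaster reasoned that the sulfur lone pairs would be well exposed. It judged sulfur to be a good match for a carbon electrophile. The forecaster thought the oxygen next to C9 would donate lone-pair density to that carbon at the transition state. Bromide was expected to be a good leaving group. The forecaster reasoned that the surrounding continuum would stabilise the charge-separated transition state and the separated ions still more. It argued that sulfonium salts would gain less stabilisation than ammonium salts, and that the weakened carbon-bromine bond would add driving force. The forecaster concluded that the barrier should be low and that the reaction should be moderately exothermic.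

The question now is how high the saddle point stands, and the answer begins with a convention: barriers are counted from the separated molecules; unless something else is named they are given in electronic energy, in a conductor-like polarizable continuum model of acetonitrile, at ωB97M-V/def2-TZVP//B3LYP-D3(BJ)/ma-def2-SVP (with p functions on hydrogen); the geometries were optimised in that medium too. On that footing the calculation places the saddle point at a 6.7 kcal/mol barrier in electronic energy above the separated molecules at ωB97M-V/def2-TZVP//B3LYP-D3(BJ)/ma-def2-SVP (with p functions on hydrogen) in a conductor-like polarizable continuum model of acetonitrile. The blind forecast of 10.0 kcal/mol for the barrier in electronic energy above the separated molecules at ωB97M-V/def2-TZVP//B3LYP-D3(BJ)/ma-def2-SVP (with p functions on hydrogen) in a conductor-like polarizable continuum model of acetonitrile came out 3.3 kcal/mol too high.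

The same saddle point can be quoted in other kinds of energy. Zero-point energy comes in with a 6.9 kcal/mol barrier in electronic energy with zero-point energy above the separated molecules at ωB97M-V/def2-TZVP//B3LYP-D3(BJ)/ma-def2-SVP (with p functions on hydrogen) in a conductor-like polarizable continuum model of acetonitrile. Enthalpy brings a 7.4 kcal/mol barrier in enthalpy above the separated molecules at ωB97M-V/def2-TZVP//B3LYP-D3(BJ)/ma-def2-SVP (with p functions on hydrogen) in a conductor-like polarizable continuum model of acetonitrile. The next stage in the sequence is a 17.1 kcal/mol barrier in free energy (harmonic, 1 atm) above the separated molecules at ωB97M-V/def2-TZVP//B3LYP-D3(BJ)/ma-def2-SVP (with p functions on hydrogen) in a conductor-like polarizable continuum model of acetonitrile.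

The treatment of low modes after Grimme places the entropy of each vibration between that of a harmonic oscillator and that of a free rotor, closer to the rotor the softer the vibration, while zero-point energy and enthalpy stay harmonic. That treatment delivers an 18.9 kcal/mol barrier in free energy (low modes after Grimme, 1 atm) above the separated molecules at ωB97M-V/def2-TZVP//B3LYP-D3(BJ)/ma-def2-SVP (with p functions on hydrogen) in a conductor-like polarizable continuum model of acetonitrile. The standard state is the remaining choice, and for the harmonic treatment the calculation has a 15.2 kcal/mol barrier in free energy (harmonic, 1 M) above the separated molecules at ωB97M-V/def2-TZVP//B3LYP-D3(BJ)/ma-def2-SVP (with p functions on hydrogen) in a conductor-like polarizable continuum model of acetonitrile. The Grimme treatment stands at a 17.0 kcal/mol barrier in free energy (low modes after Grimme, 1 M) above the separated molecules at ωB97M-V/def2-TZVP//B3LYP-D3(BJ)/ma-def2-SVP (with p functions on hydrogen) in a conductor-like polarizable continuum model of acetonitrile.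

The kind of energy now stays fixed as electronic energy, and the functional and basis set vary. Keeping the structures of the saddle point and of the minima on both sides as B3LYP-D3(BJ)/ma-def2-SVP (with p functions on hydrogen) gave them, the barrier in electronic energy above the separated molecules in a conductor-like polarizable continuum model of acetonitrile is 2.2 kcal/mol at B3LYP-D3(BJ)/ma-def2-SVP (with p functions on hydrogen), 2.5 kcal/mol at B3LYP-D3(BJ)/def2-TZVP, 5.8 kcal/mol at PBE0-D3(BJ)/def2-TZVP, 6.6 kcal/mol at ωB97X-D/def2-TZVP and 6.7 kcal/mol at ωB97M-V/def2-TZVP.

Where the step leads is told by the reaction energy. The path closes on a reaction energy in electronic energy between the minima at the two ends of the path at B3LYP-D3(BJ)/ma-def2-SVP (with p functions on hydrogen) in a conductor-like polarizable continuum model of acetonitrile that comes to -6.4 kcal/mol. The same minima show a reaction energy in electronic energy between the minima at the two ends of the path at ωB97M-V/def2-TZVP//B3LYP-D3(BJ)/ma-def2-SVP (with p functions on hydrogen) in a conductor-like polarizable continuum model of acetonitrile that comes to -6.7 kcal/mol. The separated species have a reaction energy in electronic energy between the separate, relaxed molecules of the two sides at ωB97M-V/def2-TZVP//B3LYP-D3(BJ)/ma-def2-SVP (with p functions on hydrogen) in a conductor-like polarizable continuum model of acetonitrile that comes to -3.9 kcal/mol. On the balance of the two sides, the blind forecast of -8.0 kcal/mol for the reaction energy in electronic energy between the separate, relaxed molecules of the two sides at ωB97M-V/def2-TZVP//B3LYP-D3(BJ)/ma-def2-SVP (with p functions on hydrogen) in a conductor-like polarizable continuum model of acetonitrile came out 4.1 kcal/mol too low.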